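Start with what sits on the reacting carbons. In the diene `[CH2:3]=[CH:8]/[CH:6]=[CH:7]/SC` a methylthio group stands on C7, one end of the four-carbon chain, and the other end, C3, is a plain methylene. In the alkene `N#C/[CH:5]=[CH:2]\C#N` both C5 and C2 carry a cyano group, on the same side of the double bond. Two new bonds, C3-C5 and C7-C2, close a six-membered carbon ring. In the product `CS[C@H:7]1[CH:6]=[CH:8][CH2:3][C@@H:5](C#N)[C@H:2]1C#N` C8-C6 rises to a double bond while C3-C8, C6-C7 and C5-C2 drop to single bonds, and the carbon with the sulfur group sits next to a carbon with a cyano group. At the transition state the reacting atoms form a ring of six, and the approach is endo.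

How high would one put the climb from the drawings alone? The forecaster reasoned that the sulfur lone pair pushes the top filled orbital of the diene up. It reasoned that the two cyano groups pull the empty orbital of the alkene down. The forecaster concluded that the narrow gap should keep the barrier moderate. For the energy of the whole step, the forecaster argued that trading two pi bonds for two sigma bonds should release a good deal of energy. It thought that the lost conjugation of the cyano groups and some eclipsing in the new ring would trim that release slightly.

A word on conventions comes before any energy: the level is ωB97M-V/def2-TZVP//B3LYP-D3(BJ)/def2-SVP in the gas phase and the energies are given in electronic energy, unless something else is named; a barrier is counted from the separated molecules. For this saddle point the calculation finds a barrier of 13.2 kcal/mol in electronic energy above the separated molecules at ωB97M-V/def2-TZVP//B3LYP-D3(BJ)/def2-SVP in the gas phase. The blind forecast of 14.0 kcal/mol for the barrier in electronic energy above the separated molecules at ωB97M-V/def2-TZVP//B3LYP-D3(BJ)/def2-SVP in the gas phase came out 0.8 kcal/mol too high, which counts as a hit. Across the whole step comes a -46.5 kcal/mol reaction energy in electronic energy between the separate, relaxed molecules of the two sides at ωB97M-V/def2-TZVP//B3LYP-D3(BJ)/def2-SVP in the gas phase. On that side of the ledger, the blind forecast of -35.0 kcal/mol for the reaction energy in electronic energy between the separate, relaxed molecules of the two sides at ωB97M-V/def2-TZVP//B3LYP-D3(BJ)/def2-SVP in the gas phase came out 11.5 kcal/mol too high.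

The same saddle point carries other values as well: keeping the structures of the saddle point and of the minima on both sides as B3LYP-D3(BJ)/def2-SVP gave them, the barrier in electronic energy above the separated molecules in the gas phase is 6.7 kcal/mol at B3LYP-D3(BJ)/def2-SVP, 10.4 kcal/mol at B3LYP-D3(BJ)/def2-TZVP, 12.3 kcal/mol at ωB97X-D/6-311+G(d,p), 14.3 kcal/mol at ωB97X-D/def2-TZVP and 13.2 kcal/mol at ωB97M-V/def2-TZVP. Set against the geometry's own method, in electronic energy in the gas phase, the change from B3LYP-D3(BJ)/def2-SVP to B3LYP-D3(BJ)/def2-TZVP//B3LYP-D3(BJ)/def2-SVP raises the barrier, counted from the separated molecules, by 3.8 kcal/mol. With another functional, in electronic energy in the gas phase, the change from B3LYP-D3(BJ)/def2-SVP to ωB97X-D/6-311+G(d,p)//B3LYP-D3(BJ)/def2-SVP raises the barrier, counted from the separated molecules, by 5.6 kcal/mol. Finally, in electronic energy in the gas phase, the change from B3LYP-D3(BJ)/def2-SVP to ωB97X-D/def2-TZVP//B3LYP-D3(BJ)/def2-SVP raises the barrier, counted from the separated molecules, by 7.7 kcal/mol.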